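`FC(F)(F)[C:9]#[N+:7][O-:1].COC(=O)[C:5](C(F)F)=[O:3]`

Let us keep our eyes on one position, C9, and on the four groups tried there: trifluoromethyl, vinyl, chloro and methyl. Here is the whole reaction for the trifluoromethyl member, with its reacting atoms labelled: `FC(F)(F)[C:9]#[N+:7][O-:1].COC(=O)[C:5](C(F)F)=[O:3]>>COC(=O)[C@@:5]1(C(F)F)[O:1][N:7]=[C:9](C(F)(F)F)[O:3]1`. Read it with me from the left. What do you find in the molecule that carries the group? A chain of three atoms, C9, N7 and O1, drawn as `FC(F)(F)[C:9]#[N+:7][O-:1]`, with a triple bond between C9 and N7, a formal plus on N7 and a formal minus on O1. And what does it meet? It meets `COC(=O)[C:5](C(F)F)=[O:3]`, whose carbon C5 holds a double bond to O3, a difluoromethyl group and an ester group.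

Now compare the two sides. Which bonds must form? Two of them: C9-O3 and O1-C5. Draw both and you have closed a ring of five atoms, running C5, O1, N7, C9, O3 and back to C5, as in `COC(=O)[C@@:5]1(C(F)F)[O:1][N:7]=[C:9](C(F)(F)F)[O:3]1`. O3-C5 drops to a single bond. C9-N7, a triple bond on the left, is a double bond on the right. The formal charges of the left side are gone on the right, and C9 now has three neighbours where it had two: its group, N7 and O3.

What differs from member to member? The group on C9, and nothing else. The other three starting molecules are `C=C[C:9]#[N+:7][O-:1]` in the vinyl member, `[O-:1][N+:7]#[C:9]Cl` in the chloro member and `C[C:9]#[N+:7][O-:1]` in the methyl member, and each of them meets the same molecule with C5 and O3. Where does the group sit relative to the reacting atoms? Directly on C9, the carbon that takes up the new bond to O3. The group stays outside the new ring and keeps all of its own bonds as drawn.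

How can you sort the four by their drawings? Ring size gives you nothing to sort: in all four the reacting atoms form a ring of five atoms at the transition state. The atom bound to C9 does sort them. It is a carbon in the trifluoromethyl, vinyl and methyl members and a chlorine in the chloro member. Among the three with a carbon there, the vinyl member has that carbon in a double bond of its own. The trifluoromethyl and methyl members have it in single bonds alone, to three fluorines in the one and three hydrogens in the other.

Two questions now lie open. How high is the barrier in each member? And which other quantity changes from one member to the next along with it?

For those we need energies. Here the level is ωB97M-V/def2-TZVP//B3LYP-D3(BJ)/def2-SVP in the gas phase, energies are told in electronic energy and a barrier is measured from the separated molecules, save where something else is named. How high, then, is the climb to the transition state? In rising order of the barrier in electronic energy above the separated molecules at ωB97M-V/def2-TZVP//B3LYP-D3(BJ)/def2-SVP in the gas phase: the methyl member, 2.4 kcal/mol, and the chloro member, 2.6 kcal/mol, and the vinyl member, 3.1 kcal/mol, about the same; the trifluoromethyl member, 8.8 kcal/mol. Two figures cover the whole series: the calculation has a range of 6.4 kcal/mol between the lowest and the highest value of the barrier in electronic energy above the separated molecules at ωB97M-V/def2-TZVP//B3LYP-D3(BJ)/def2-SVP in the gas phase in the series, and next to it stands a range of 6.2 kcal/mol between the lowest and the highest value of the barrier in electronic energy above the separated molecules at B3LYP-D3(BJ)/def2-SVP in the gas phase in the series.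

Take the reaction energy as the next quantity. The bonds that form are the same in all four, and you have the group on C9 as the one thing that differs, so what does the whole step release in each member? In rising order of the reaction energy in electronic energy between the separate, relaxed molecules of the two sides at ωB97M-V/def2-TZVP//B3LYP-D3(BJ)/def2-SVP in the gas phase: the chloro member, -51.0 kcal/mol; the methyl member, -45.7 kcal/mol, and the vinyl member, -45.4 kcal/mol, and the trifluoromethyl member, -45.1 kcal/mol, about the same.

Now we turn to the bonds at the transition state. The bond orders are of Wiberg's kind, in the IAO basis, at B3LYP-D3(BJ)/def2-SVP. Where along the path does that point stand? The transition state is early in all four members. How far have the two forming bonds come in each member? On average the two forming bonds stand at 29% of their change in bond order at the transition state of the trifluoromethyl member, and on average the two forming bonds stand at 30% of their change in bond order at the transition state of the vinyl member. Beside these, on average the two forming bonds stand at 26% of their change in bond order at the transition state of the chloro member, and on average the two forming bonds stand at 29% of their change in bond order at the transition state of the methyl member.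

Does an average hide a difference between C9-O3 and O1-C5? Open up the trifluoromethyl member: C9-O3 has covered 31% of the way to its product bond order at the transition state of the trifluoromethyl member, and O1-C5 has covered 27% of the way to its product bond order. C9-O3 and O1-C5 are about equally far along at the transition state of the trifluoromethyl member. In the vinyl member, C9-O3 has covered 29% of the way to its product bond order at the transition state of the vinyl member, and O1-C5 has covered 30% of the way to its product bond order. O1-C5 and C9-O3 are about equally far along at the transition state of the vinyl member. Turn to the chloro member: C9-O3 has covered 26% of the way to its product bond order at the transition state of the chloro member, and O1-C5 has covered 27% of the way to its product bond order. O1-C5 and C9-O3 are about equally far along at the transition state of the chloro member. For the methyl member, C9-O3 has covered 28% of the way to its product bond order at the transition state of the methyl member, and O1-C5 has covered 30% of the way to its product bond order.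

How evenly do the bonds change in each member? The calculation assigns a synchronicity of 0.94 at the transition state of the trifluoromethyl member and a synchronicity of 0.99 at the transition state of the vinyl member. Next to these stand a synchronicity of 0.99 at the transition state of the chloro member and a synchronicity of 0.98 at the transition state of the methyl member.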